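In the reaction `O=[S:4]1CCC1.FC(F)(F)[C:6](=[O:3])[O:5][OH:1]>>O=[S:4]1(=[O:1])CCC1.FC(F)(F)[C:6]([OH:3])=[O:5]`, which bond changes first? As drawn, from left to right, this step is an oxidation of a sulfoxide to a sulfone by a peracid. The barrier is computed for the neutral sulfoxide and the neutral peracid in the gas phase, so it gives no rate, and this step alone does not show how a sulfoxide compares with its sulfide. To name the molecules, partner A is `O=[S:4]1CCC1`, which bears S4, and partner B is `[O:3]=[C:6]([O:5][OH:1])C(F)(F)F`, which bears O1, O3, O5, C6 and H1.

Partner A is a four-membered ring holding one sulfur and three carbons. Its sulfur, S4, carries one oxygen and is bonded to two methylene groups. Partner B carries a trifluoromethyl group on C6. C6 also holds O3 by a double bond and O5 by a single bond, and O5 is joined to O1, which bears H1. Reading across the arrow, S4-O1 forms and H1-O3 forms, while O1-H1 breaks and O1-O5 breaks. C6-O3 drops to a single bond, and O5-C6 rises to a double bond.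

How long are the four reacting bonds at the saddle point? The starting molecules provide one baseline, with O1-O5 measuring 1.43 Å at the reactant end of the path and O1-H1 measuring 0.99 Å. The finished molecules provide the other, with S4-O1 measuring 1.48 Å at the product end of the path and H1-O3 measuring 1.01 Å. Between them, the optimised structure has 2.18 Å for S4-O1 and 1.80 Å for H1-O3 and 1.00 Å for O1-H1 and 1.76 Å for O1-O5 at the transition state.

How far has each bond come? For that question, charges are IAO charges and bond orders are Wiberg bond orders in the IAO basis, at B3LYP-D3(BJ)/def2-SVP. O1-O5 stands at 44% of its change in bond order at the transition state, and S4-O1 stands at 26% of its change in bond order. What of the hydrogen? O1-H1 stands at 0% of its change in bond order, and H1-O3 stands at 9% of its change in bond order.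

Which bond, then, changes first? Along the path O1-O5 changes before S4-O1, and along the path S4-O1 changes before H1-O3. Along the path H1-O3 and O1-H1 change together. The path has a single stage. Where does the saddle point lie between the two ends? On average the four forming and breaking bonds stand at 20% of their change in bond order at the transition state, and the transition state is early.

Which partner gives electrons? Partner A has given up 0.39 e of charge at the transition state, and partner B has taken up 0.39 e of charge at the transition state. As for the orbitals, the gap from the HOMO of partner B to the LUMO of partner A at B3LYP-D3(BJ)/def2-SVP, 9.0 eV, is larger than the gap from the HOMO of partner A to the LUMO of partner B at B3LYP-D3(BJ)/def2-SVP, 4.5 eV.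

What does it cost to bend each partner into shape, and how high is the climb? The setting, unless another is named: enthalpy, ωB97M-V/def2-TZVP//B3LYP-D3(BJ)/def2-SVP, the gas phase, with a barrier measured from the separated molecules. The electronic distortion energy of partner A at B3LYP-D3(BJ)/def2-SVP in the gas phase, 1.4 kcal/mol, is smaller than that of partner B, 19.2 kcal/mol. Opposite that stands an electronic interaction energy of -19.7 kcal/mol between the two distorted partners at the transition state at B3LYP-D3(BJ)/def2-SVP in the gas phase. The climb itself comes out as a barrier of 12.1 kcal/mol in enthalpy above the separated molecules at ωB97M-V/def2-TZVP//B3LYP-D3(BJ)/def2-SVP in the gas phase. Where does the step end? The calculation closes it with a -71.0 kcal/mol reaction energy in enthalpy between the separate, relaxed molecules of the two sides at ωB97M-V/def2-TZVP//B3LYP-D3(BJ)/def2-SVP in the gas phase.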